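Student: How does this diene rearrange through the boat, and where along the way do the two key bonds change?

Look at the drawing, `C/[CH:1]=[CH:4]/[CH2:7][CH2:5]/[CH:2]=[CH:9]/C(F)(F)F`, before anything else. C1 carries a methyl group and is doubly bonded to C4. C4 is joined to the methylene C7, C7 to the methylene C5, and C5 to C2. C2 is doubly bonded to C9, and C9 carries the trifluoromethyl group. In the product `C[C@@H:1]([CH:4]=[CH2:7])[C@H:9](C(F)(F)F)[CH:2]=[CH2:5]` the two substituted carbons are joined. So C1-C9 forms and C7-C5 breaks. C4-C7 rises to a double bond, and C5-C2 rises to a double bond. C1-C4 drops to a single bond, and C2-C9 drops to a single bond. The reacting atoms form a ring of six atoms at the transition state, and the shape is a boat.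

A forecaster who saw only the structures reasoned as follows. The forecaster thought that the boat arrangement of the two allyl parts should cost extra energy. It reasoned that the trifluoromethyl group would draw electron density from C9 and make that carbon less ready to bond. The forecaster argued that both ends of the new bond carry a substituent, and it expected this to add to the barrier. From the same pull on C9 the forecaster inferred that the cleavage of C7-C5 would run ahead of the closing of C1-C9. It reasoned further that breaking the middle bond should cost more than the partial new bond gives back at the start. The forecaster judged that trading two inner alkenes for two terminal ones would leave the energies of the two ends close, so the saddle point should sit in the middle of the path. The forecaster pictured one pericyclic event through one saddle point and expected to find nothing to rest on along the way.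

Now follow the path itself. Two conventions are needed: barriers are counted from the minimum at the reactant end of the path; unless something else is named they are given in electronic energy, in the gas phase, at B3LYP-D3(BJ)/def2-SVP; and the charges are IAO charges and the bond orders are of Wiberg's kind, in the IAO basis.

Start at the reactant end and look at the distance between the two substituted carbons and at the bond between the methylenes: 3% into the stretch of the path in which the bonds change, the electronic energy at B3LYP-D3(BJ)/def2-SVP in the gas phase stands at 18.2 kcal/mol above the minimum at the reactant end of the path; C1-C9 is 2.67 Å long (bond order 0.03), C7-C5 is 1.69 Å long (0.90).

What does the top of the climb cost? The path's own summit corresponds to a 40.2 kcal/mol barrier in electronic energy above the minimum at the reactant end of the path at B3LYP-D3(BJ)/def2-SVP in the gas phase. A single-point energy on the same geometries yields a 48.6 kcal/mol barrier in electronic energy above the minimum at the reactant end of the path at ωB97M-V/def2-TZVP//B3LYP-D3(BJ)/def2-SVP in the gas phase. On the height, the blind forecast of 40.0 kcal/mol for the barrier in electronic energy above the minimum at the reactant end of the path at B3LYP-D3(BJ)/def2-SVP in the gas phase was 0.2 kcal/mol too low, which counts as a hit.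

Where does the summit sit? The blind forecast that the transition state would be central holds: judged by how far the bond changes have come, the transition state is central.

Beyond the summit, look at the same two distances again: 77% into the stretch of the path in which the bonds change, the electronic energy at B3LYP-D3(BJ)/def2-SVP in the gas phase stands at 32.7 kcal/mol above the minimum at the reactant end of the path; C1-C9 is 1.99 Å long (bond order 0.70), C7-C5 is 2.61 Å long (0.07).

Do the two bonds change at one pace? As for the sequence, the blind forecast that C7-C5 would change before C1-C9 along the path holds: along the path C1-C9 lags behind C7-C5.

That leaves the profile as a whole: the forecast that the path would run in one stage holds: the path runs in one stage.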